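The forecaster thought at once of a ring of four atoms, with a hydrogen that would have to bridge two carbons held apart by the oxygen between them. It reasoned that the overlap at the migrating hydrogen would be poor in such a ring. A costly saddle point was therefore expected.

What do the drawn structures say? The reactant is `C/N=[CH:5]\[O:8][CH:9]=O`, and the products are `CN=[C:5]=[O:8]` and `O=[CH2:9]`. C5 carries H5 and is bonded to O8, and O8 is bonded to the formyl carbon C9. Between reactant and products C5-H5 breaks, O8-C9 breaks and C9-H5 forms. The reacting atoms C5, H5, C9 and O8 make up a ring of four atoms at the transition state. The methyl group on nitrogen takes no part in the list of changing bonds.

What would hold the cost in check? The forecaster argued that the fragment left behind would be stabilised as a cumulated system of nitrogen, carbon and oxygen. It reasoned that the formyl carbonyl group would accept the density carried over by a hydride-like hydrogen. The forecaster judged that both products would be closed-shell small molecules, and it expected this to keep the barrier from being extreme.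

Where should the hydrogen sit? The forecaster expected H5 to lie roughly between the two carbons, with the new bond to C9 expected to be stretched beyond an ordinary carbon-hydrogen bond. The bond from O8 to C9 was expected to be elongated but still partly intact, since the forecaster thought that the hydrogen transfer would have to be advanced for that bond to let go. The forecaster concluded that the transition state would be central.

Now the geometry. In the reactant the calculation gives C5-H5 at 1.09 Å in the reactant as the data set optimised it and O8-C9 at 1.37 Å. At the saddle point it gives 1.43 Å for C9-H5 and 1.33 Å for C5-H5 and 1.90 Å for O8-C9 at the transition state. For the new bond to hydrogen it gives C9-H5 at 1.12 Å in the products as the data set optimised them together. On the two bonds to H5: C5-H5 at the transition state, 1.33 Å, is shorter than C9-H5, 1.43 Å.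

How far has each bond changed? A word on the measures is needed here: bond orders are Wiberg bond orders in the IAO basis and charges are IAO charges, at B3LYP-D3(BJ)/def2-SVP on the data set's geometries. On the share of each: C9-H5 has made 41% of its change in bond order at the transition state, and C5-H5 has made 49% of its change in bond order. For the carbon-oxygen bond that breaks, O8-C9 has made 64% of its change in bond order. On these two bonds at C9: O8-C9 is further along than C9-H5 at the transition state. By this measure, the forecaster's guess that the hydrogen transfer would have to be advanced for O8-C9 to let go does not hold. As an average, the three forming and breaking bonds have made 51% of their change in bond order on average at the transition state, and the calculation gives a synchronicity of 0.88 at the transition state. The bond that stays between C5 and O8 shows a bond order of 1.34 for C5-O8 at the transition state.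

What of the charge on the migrating hydrogen? The calculation gives a charge of 0.16 e on H5 in the reactant as the data set optimised it, and then a charge of 0.07 e on H5 at the transition state.

How high is the saddle point? A convention comes before the energies: unless something else is named, an energy here is an electronic energy at B97-D3/def2-mSVP in the gas phase, and a barrier is counted from the reactant as the data set optimised it. The energies at B97-D3/def2-mSVP are those of the data set of Grambow, Pattanaik and Green; the set checked that the motion of the imaginary mode fits the bonds that change and reports no path followed down from the saddle point; bond orders, charges and any energy named at B3LYP-D3(BJ)/def2-SVP are ours, on the data set's geometries. The calculation gives a barrier of 58.5 kcal/mol in electronic energy at B97-D3/def2-mSVP in the gas phase (above the reactant as the data set optimised it). Between the two sides it gives a reaction energy of 7.2 kcal/mol in electronic energy at B97-D3/def2-mSVP in the gas phase (between the two sides as the data set optimised them). For the back reaction it gives a reverse barrier of 51.4 kcal/mol in electronic energy at B97-D3/def2-mSVP in the gas phase (above the products as the data set optimised them together, as one complex).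

The verdicts remain, item by item. On the barrier: the blind forecast of 52.0 kcal/mol for the barrier in electronic energy at B97-D3/def2-mSVP in the gas phase (above the reactant as the data set optimised it) came out 6.5 kcal/mol too low. On the new bond to hydrogen: the blind forecast of 1.35 Å for C9-H5 at the transition state came out 0.08 Å too short, which counts as a hit. On the breaking carbon-oxygen bond: the forecast of 1.80 Å for O8-C9 came out 0.10 Å too short, which counts as a hit. On the look of the saddle point: the blind forecast that the transition state would be central holds: the saddle point is central.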